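`C[Si](C)(C)C/C=[C:5]1\[CH2:1][C:8](=O)[O:2]1`

Read the drawing first. The four-membered ring holds C5, C1, C8 and O2. C5 carries the exocyclic double bond, and the alkene carbon beyond it bears a trimethylsilylmethyl group. C1 is a ring methylene between C5 and C8. C8 is the lactone carbonyl carbon, and O2 links it back to C5.

The step as drawn: `C[Si](C)(C)C/C=[C:5]1\[CH2:1][C:8](=O)[O:2]1>>C[Si](C)(C)CC=[C:5]=[CH2:1].O=[C:8]=[O:2]`.

As drawn, from left to right, this step is a loss of carbon dioxide from a 4-alkylidene beta-lactone to an allene.

C1-C8 and O2-C5 break. C1-C5 gains double-bond character and C8-O2 rises to a double bond.

The forecaster pictured a polarized saddle point with O2-C5 further broken than C1-C8 and positive character at C5. It mistook the silicon-bearing methylene for a neighbour of C5, though the other alkene carbon lies between them, and so reasoned that the carbon-silicon bond would ease that positive character. It thought that a trigonal C5 would have a smaller distortion to make on the way to linear. On that reasoning, both points should put the barrier somewhat below that of a plain saturated lactone. The forecaster judged that opening the ring and making carbon dioxide would outweigh the cost of the cumulated double bonds; that should leave the electronic energy downhill.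

Before any number: energies are given in electronic energy at ωB97M-V/def2-TZVP//B3LYP-D3(BJ)/def2-SVP in the gas phase, unless something else is named, and a barrier is counted from the reactant at its lowest located minimum.

The climb to the saddle point is a barrier in electronic energy above the reactant at its lowest located minimum at ωB97M-V/def2-TZVP//B3LYP-D3(BJ)/def2-SVP in the gas phase that comes to 49.7 kcal/mol.

The blind forecast of 32.0 kcal/mol for the barrier in electronic energy above the reactant at its lowest located minimum at ωB97M-V/def2-TZVP//B3LYP-D3(BJ)/def2-SVP in the gas phase came out 17.7 kcal/mol too low.

Now the other kinds of energy, one at a time. Zero-point energy comes next, and the calculation has a barrier in electronic energy with zero-point energy above the reactant at its lowest located minimum at ωB97M-V/def2-TZVP//B3LYP-D3(BJ)/def2-SVP in the gas phase that comes to 46.7 kcal/mol.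

The enthalpy of activation is the enthalpy difference between saddle point and reactant: electronic energy plus zero-point energy, thermal energy and the pressure-volume term.

Here the step has a barrier in enthalpy above the reactant at its lowest located minimum at ωB97M-V/def2-TZVP//B3LYP-D3(BJ)/def2-SVP in the gas phase that comes to 47.2 kcal/mol. Free energy brings a barrier in free energy (harmonic, 1 atm) above the reactant at its lowest located minimum at ωB97M-V/def2-TZVP//B3LYP-D3(BJ)/def2-SVP in the gas phase that comes to 45.5 kcal/mol. The treatment of the low modes brings a barrier in free energy (low modes after Grimme, 1 atm) above the reactant at its lowest located minimum at ωB97M-V/def2-TZVP//B3LYP-D3(BJ)/def2-SVP in the gas phase that comes to 46.0 kcal/mol. Switching the standard state, the step has a barrier in free energy (harmonic, 1 M) above the reactant at its lowest located minimum at ωB97M-V/def2-TZVP//B3LYP-D3(BJ)/def2-SVP in the gas phase that comes to 45.5 kcal/mol. With both switches in place, the step has a barrier in free energy (low modes after Grimme, 1 M) above the reactant at its lowest located minimum at ωB97M-V/def2-TZVP//B3LYP-D3(BJ)/def2-SVP in the gas phase that comes to 46.0 kcal/mol.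

Now the same geometries at other levels. Keeping the structures of the saddle point and of the minima on both sides as B3LYP-D3(BJ)/def2-SVP gave them, the barrier in electronic energy above the reactant at its lowest located minimum in the gas phase is 46.5 kcal/mol at B3LYP-D3(BJ)/def2-SVP, 45.3 kcal/mol at B3LYP/6-31G(d), 42.4 kcal/mol at B3LYP-D3(BJ)/def2-TZVP and 49.7 kcal/mol at ωB97M-V/def2-TZVP. Taking the single-point levels one at a time, set against B3LYP-D3(BJ)/def2-SVP, B3LYP/6-31G(d)//B3LYP-D3(BJ)/def2-SVP lowers the barrier, counted from the reactant at its lowest located minimum, by 1.2 kcal/mol, both in electronic energy in the gas phase. Likewise, set against B3LYP-D3(BJ)/def2-SVP, B3LYP-D3(BJ)/def2-TZVP//B3LYP-D3(BJ)/def2-SVP lowers the barrier, counted from the reactant at its lowest located minimum, by 4.1 kcal/mol, both in electronic energy in the gas phase.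

Continuum solvent comes last. Going from the gas phase to a conductor-like polarizable continuum model of acetonitrile at B3LYP-D3(BJ)/def2-SVP, in electronic energy, lowers the barrier, counted from the reactant at its lowest located minimum, by 3.4 kcal/mol, and going from the gas phase to the SMD (solvation model based on density) continuum model of acetonitrile at B3LYP-D3(BJ)/def2-SVP, in electronic energy, lowers the barrier, counted from the reactant at its lowest located minimum, by 2.7 kcal/mol. Then the second solvent: going from the gas phase to a conductor-like polarizable continuum model of toluene at B3LYP-D3(BJ)/def2-SVP, in electronic energy, lowers the barrier, counted from the reactant at its lowest located minimum, by 1.8 kcal/mol, and going from the gas phase to the SMD (solvation model based on density) continuum model of toluene at B3LYP-D3(BJ)/def2-SVP, in electronic energy, lowers the barrier, counted from the reactant at its lowest located minimum, by 1.3 kcal/mol.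

Where does the step lead? The path has a reaction energy in electronic energy between the minima at the two ends of the path at ωB97M-V/def2-TZVP//B3LYP-D3(BJ)/def2-SVP in the gas phase that comes to -1.7 kcal/mol. It also has a reaction energy in electronic energy between the minima at the two ends of the path at B3LYP-D3(BJ)/def2-SVP in the gas phase that comes to -4.5 kcal/mol. The two sides have a reaction energy in electronic energy between the separate, relaxed molecules of the two sides at ωB97M-V/def2-TZVP//B3LYP-D3(BJ)/def2-SVP in the gas phase that comes to 1.7 kcal/mol. On the reaction energy, the blind forecast of -14.0 kcal/mol for the reaction energy in electronic energy between the separate, relaxed molecules of the two sides at ωB97M-V/def2-TZVP//B3LYP-D3(BJ)/def2-SVP in the gas phase came out 15.7 kcal/mol too low.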